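`C[C:7]#[N+:4][C-:8](C1OCCO1)[CH:6]=[CH2:9]`

A methyl group sits on C7 and a dioxolane ring on C8 in the reaction as drawn: `C[C:7]#[N+:4][C-:8](C1OCCO1)[CH:6]=[CH2:9]>>C[C:7]1=[N:4][C:8](C2OCCO2)=[CH:6][CH2:9]1`. The step drawn here, read from left to right, is a 1,5-electrocyclisation of a C-vinyl nitrile ylide.

The reactant is an open chain of five reacting atoms, in the order C7, N4, C8, C6, C9. C7 carries the methyl group and is joined to N4 by a triple bond. N4 has C7 and C8 as its only neighbours and bears the formal positive charge. C8 bears the formal negative charge and has three neighbours: N4, C6 and the dioxolane ring. That ring is saturated and five-membered, and it is attached through its carbon between the two oxygen atoms, a carbon that carries one hydrogen. C6 carries one hydrogen and is joined to C9 by a double bond. C9 is a methylene end with two hydrogens. The dioxolane is the only ring drawn in the reactant.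

Between the two drawn structures, the two ends of the chain are joined: the one bond that forms is C7-C9. C6-C9 drops to a single bond, and C8-C6 rises to a double bond. C7-N4, a triple bond as drawn in the reactant, is a double bond as drawn in the product. The product carries no formal charges. Its new ring is five-membered, made of one nitrogen and four carbons, with the methyl group on C7, the dioxolane ring on C8, one hydrogen on C6 and a ring methylene at C9.

Geometries from B3LYP-D3(BJ)/def2-SVP; on them electronic energies in the gas phase, barriers from the reactant at its lowest located minimum. From B3LYP-D3(BJ)/def2-SVP to ωB97M-V/def2-TZVP this step's barrier goes from 13.7 kcal/mol to 10.6 kcal/mol: by -3.1 kcal/mol. In its class, 65 steps computed alike, the same change comes to -2.7 kcal/mol in the median and to between -3.4 kcal/mol and -2.3 kcal/mol in eight of ten: this step lies inside that span. A next step of this class computed alike: its barrier at B3LYP-D3(BJ)/def2-SVP plus the class's median, give or take 0.7 kcal/mol, is what to expect at ωB97M-V/def2-TZVP: it held in eight of ten or more of these steps. This step's own sum, 11.0 kcal/mol, misses its barrier at ωB97M-V/def2-TZVP by 0.4 kcal/mol: within the allowance; without the median added the miss is 3.1 kcal/mol; this step is itself among the 65 steps counted.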